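`N([C:8]([C@H:2]1[CH2:4][CH2:5][C@H:6]([CH2:3][CH2:1]1)[N:7](C1CC1)C(c1cc(Cl)c(N)c(Cl)c1)=O)=O)CC(=O)O`

The part that moves is the ring C6-C3-C1-C2-C4-C5 of this molecule: `N([C:8]([C@H:2]1[CH2:4][CH2:5][C@H:6]([CH2:3][CH2:1]1)[N:7](C1CC1)C(c1cc(Cl)c(N)c(Cl)c1)=O)=O)CC(=O)O`. The motion is a cyclohexane ring passing out of its chair. On C6 the ring carries N7, a tertiary amide nitrogen that also bears a cyclopropyl group and a benzoyl group. On C2, across the ring from C6, it carries C8, the carbonyl carbon of a glycine amide whose arm ends in a carboxylic acid. Atoms C3, C1, C4 and C5 are ring methylene carbons, and the benzoyl ring holds an amino group flanked by chlorine atoms. N7 on C6 is equatorial and C8 on C2 is axial in the starting chair. The path starts from this chair, which need not be the lower one. The neural network potential OrbMol v2 provided geometries and energies.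

The forecaster began from the unsubstituted ring, taking the cost of leaving the chair at a half-chair-like crest and the place of the twist-boat above the chair as a baseline, and then let the substituents shift both figures. It judged the start to be an imperfect chair, as C8 stood axial and suffered gauche contacts with ring hydrogens, while N7, the group most resistant to any pseudo-axial placement, stayed equatorial on C6. With one axial and one equatorial group across the ring from each other, it reasoned that a twist-boat could set both in roughly pseudo-equatorial or isoclinal positions, keeping room for N7 while C8 lost its axial contacts, and this stabilised the end relative to the parent ring. It expected the crest to be lowered by less, because the torsional eclipsing in the ring stayed largely unchanged and only part of the axial strain was gone by then. It added that in the gas phase the folded geometry might let the amide hydrogen or the acid group of the glycine arm reach the benzoyl carbonyl on N7, and any such contact surviving in the twist-boat would lower the end a little further. The dichloroaniline ring and the cyclopropyl group it set aside as spectators.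

The potential was fitted to ωB97M-V in def2-TZVPD. A chair stands at the start and a twist-boat at the end. The total pucker of the ring goes from 0.56 Å in the chair to 0.60 Å at the transition state and to 0.77 Å in the twist-boat. The scale is gas-phase electronic energy, from the first minimum. The ring crosses a 9.5 kcal/mol barrier. The path started from a single starting conformer. The forecast of 9.8 kcal/mol for the barrier lay 0.3 kcal/mol too high. The end of the path comes next. The second minimum sits 6.7 kcal/mol above the first. On end minus start the forecaster gave 4.0 kcal/mol, which is 2.7 kcal/mol too low. From its end the path has a return barrier of 2.8 kcal/mol. Other ways out of this chair, and the other chair, were not computed.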